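I look at the drawing: `C/[CH:2]=[CH:9]/[CH2:6][O:1]/[CH:5]=[CH:7]/c1cccc(Cl)c1>>C[C@@H:2]([CH:9]=[CH2:6])[C@H:7](c1cccc(Cl)c1)[CH:5]=[O:1]`. C2 carries a methyl group. C7 carries a benzene ring with a chlorine in the meta position. O1 sits between C5 and C6, and C9 links C6 to C2.

The step drawn here, read from left to right, is a Claisen-type [3,3]-sigmatropic rearrangement of an allyl vinyl or allyl aryl ether, sulfide or amine.

I list the changes. C7-C2 forms and O1-C6 breaks. C5-O1 rises to a double bond, and so does C6-C9. C7-C5 drops to a single bond, and so does C9-C2. The reacting atoms form a ring of six atoms, and at the saddle point that ring is a boat.

What should this cost? The forecaster pictured a single concerted shift with no intermediate. It reasoned that the barrier would reflect the loosening of O1-C6 and the price of the six-atom ring at the saddle point. The methyl group on C2 should ease the bond-forming end a little. The aryl ring on C7 should lose its conjugation as C7 saturates, at a cost at the saddle point and in the product. The chlorine should be too remote to do much. The forecaster expected the boat to sit above a chair for the same system. The forecaster judged that the aryl cost and the boat penalty would outweigh the help from the methyl group.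

And the overall energy? The forecaster reasoned that the exchange of bonds would make the step downhill. The spent conjugation should trim that gain, and the turn of an internal alkene into a terminal one should trim it too.

Now I need real energies. What follows is electronic energy at ωB97M-V/def2-TZVP on geometries from B3LYP-D3(BJ)/def2-SVP in the gas phase, with each barrier counted from the reactant at its lowest located minimum, wherever nothing else is named.

The climb to the saddle point comes to a barrier of 33.7 kcal/mol above the reactant at its lowest located minimum, in electronic energy at ωB97M-V/def2-TZVP//B3LYP-D3(BJ)/def2-SVP in the gas phase. The blind forecast of 34.0 kcal/mol for the barrier in electronic energy above the reactant at its lowest located minimum at ωB97M-V/def2-TZVP//B3LYP-D3(BJ)/def2-SVP in the gas phase lies 0.3 kcal/mol over the calculated value and counts as a hit.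

Where does the count begin? A second start gives a barrier of 33.7 kcal/mol above the minimum at the reactant end of the path, in electronic energy at ωB97M-V/def2-TZVP//B3LYP-D3(BJ)/def2-SVP in the gas phase.

Next I vary the level and keep the structures. Keeping the structures of the saddle point and of the minima on both sides as B3LYP-D3(BJ)/def2-SVP gave them, the barrier in electronic energy above the reactant at its lowest located minimum in the gas phase is 26.8 kcal/mol at B3LYP-D3(BJ)/def2-SVP, 25.8 kcal/mol at B3LYP-D3(BJ)/6-31G(d), 33.7 kcal/mol at M06-2X/6-311+G(d,p) and 33.7 kcal/mol at ωB97M-V/def2-TZVP. I take the shifts one at a time. From B3LYP-D3(BJ)/def2-SVP to B3LYP-D3(BJ)/6-31G(d)//B3LYP-D3(BJ)/def2-SVP the barrier, counted from the reactant at its lowest located minimum, moves by 1.0 kcal/mol: the two values count as about the same; both barriers are in electronic energy in the gas phase. From B3LYP-D3(BJ)/def2-SVP to M06-2X/6-311+G(d,p)//B3LYP-D3(BJ)/def2-SVP the barrier, counted from the reactant at its lowest located minimum, rises by 6.9 kcal/mol; both barriers are in electronic energy in the gas phase.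

Last comes the medium. At B3LYP-D3(BJ)/def2-SVP, in electronic energy, a conductor-like polarizable continuum model of toluene in place of the gas phase moves the barrier, counted from the reactant at its lowest located minimum, by 0.7 kcal/mol: the two values count as about the same. With the other model, at B3LYP-D3(BJ)/def2-SVP, in electronic energy, the SMD (solvation model based on density) continuum model of toluene in place of the gas phase moves the barrier, counted from the reactant at its lowest located minimum, by 0.1 kcal/mol: the two values count as about the same. The second solvent is next. At B3LYP-D3(BJ)/def2-SVP, in electronic energy, a conductor-like polarizable continuum model of acetonitrile in place of the gas phase lowers the barrier, counted from the reactant at its lowest located minimum, by 1.3 kcal/mol. With its other model, at B3LYP-D3(BJ)/def2-SVP, in electronic energy, the SMD (solvation model based on density) continuum model of acetonitrile in place of the gas phase moves the barrier, counted from the reactant at its lowest located minimum, by 0.4 kcal/mol: the two values count as about the same.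

Now I follow the step to its end. The path ends with a reaction energy that comes to -13.7 kcal/mol between the minima at the two ends of the path, in electronic energy at ωB97M-V/def2-TZVP//B3LYP-D3(BJ)/def2-SVP in the gas phase. I also have a reaction energy that comes to -10.7 kcal/mol between the minima at the two ends of the path, in electronic energy at B3LYP-D3(BJ)/def2-SVP in the gas phase. I note a reaction energy that comes to -13.7 kcal/mol between the reactant and the product, each at its lowest located minimum, in electronic energy at ωB97M-V/def2-TZVP//B3LYP-D3(BJ)/def2-SVP in the gas phase. The blind forecast of -13.0 kcal/mol for the reaction energy in electronic energy between the reactant and the product, each at its lowest located minimum at ωB97M-V/def2-TZVP//B3LYP-D3(BJ)/def2-SVP in the gas phase lies 0.7 kcal/mol over the calculated value and counts as a hit.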